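`O[c:3]1[n:2][c:5]([NH2:9])[nH:1][cH:8]1`

A: Start with the bonds. C5-N1 breaks, and that is the only bond of the ring that goes. The reactant is `[NH2:9][c:5]1[n:2][c:3](O)[cH:8][nH:1]1`, a ring of five atoms with an amino group on C5, a hydroxyl group on C3 and a hydrogen on N1.

B: And the product?

A: An open chain, `[H]/N=C/[C-](O)[N+]#CN`. With labels the whole step is `O[c:3]1[n:2][c:5]([NH2:9])[nH:1][cH:8]1>>[H]/[N:1]=[CH:8]/[C-:3](O)[N+:2]#[C:5][NH2:9]`. N1 keeps its hydrogen and ends as an imine nitrogen. C8-N1 rises to a double bond. C3-C8 drops to a single bond.

B: What happens at the other end of the chain?

A: As drawn, C5 is triply bonded to N2, which carries a formal positive charge, and C3 carries a formal negative charge. The amino nitrogen N9 stays on C5, and the hydroxyl group stays on C3.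

B: So a neutral ring opens to a chain with two formal charges next to each other. What does the saddle point look like?

A: The reacting atoms form a ring of five atoms there. Nothing enters and nothing leaves; it is one molecule on both sides.

B: Then the open questions are plain. How high is the barrier? How much does that number move when the level changes? Give me the convention before any number.

A: Here it is: the level is B3LYP-D3(BJ)/def2-SVP in the gas phase and the energies are given in electronic energy, unless something else is named; a barrier is counted from the minimum at the reactant end of the path. The saddle point and the minima on both sides of it were optimised at that level, and every other level is a single point on those structures.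

B: Good. The barriers, then, one level after another.

A: The calculation gives the climb out of the ring three times: keeping the structures of the saddle point and of the minima on both sides as B3LYP-D3(BJ)/def2-SVP gave them, the barrier in electronic energy above the minimum at the reactant end of the path in the gas phase is 50.6 kcal/mol at B3LYP-D3(BJ)/def2-SVP, 50.9 kcal/mol at B3LYP/def2-SVP and 57.6 kcal/mol at M06-2X/def2-TZVP.

B: And where does the open chain lie against the ring?

A: At the geometry's own level the calculation gives a reaction energy in electronic energy between the minima at the two ends of the path at B3LYP-D3(BJ)/def2-SVP in the gas phase that comes to 48.9 kcal/mol. Next to it stands a reaction energy in electronic energy between the minima at the two ends of the path at B3LYP/def2-SVP//B3LYP-D3(BJ)/def2-SVP in the gas phase that comes to 48.7 kcal/mol. The third value is a reaction energy in electronic energy between the minima at the two ends of the path at M06-2X/def2-TZVP//B3LYP-D3(BJ)/def2-SVP in the gas phase that comes to 54.1 kcal/mol.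

B: Now the shifts of the barrier. What does the dispersion term do?

A: For this ring opening, at B3LYP-D3(BJ)/def2-SVP, in electronic energy, the D3(BJ) dispersion term moves the barrier, counted from the minimum at the reactant end of the path, by 0.2 kcal/mol, which counts as about the same.

B: And the step to the third level?

A: For the same saddle point, in electronic energy in the gas phase, the change from B3LYP-D3(BJ)/def2-SVP to M06-2X/def2-TZVP//B3LYP-D3(BJ)/def2-SVP raises the barrier, counted from the minimum at the reactant end of the path, by 7.0 kcal/mol.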